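Read as drawn, `C[C@H:1](c1ccco1)[c:6]1[n:7][o:8][c:3](=O)[o:2]1>>C[C@H:1](c1ccco1)[N:7]=[C:6]=[O:2].O=[C:3]=[O:8]` places a methyl group, a hydrogen and a furan ring, bound through the carbon beside its oxygen, on C1, and ties C1 to C6 of the heterocycle. The step drawn here, read from left to right, is a loss of carbon dioxide from a dioxazolone to an isocyanate (the Lossen type). The left side is one molecule, `C[C@H:1](c1ccco1)[c:6]1[n:7][o:8][c:3](=O)[o:2]1`, and its heterocycle is a five-membered ring of two carbons, one nitrogen and two oxygens, with a carbonyl group on one of the carbons. In that ring N7 is bonded to O8, and O2 links C6 to the carbonyl carbon C3. The right side is two molecules: the isocyanate `C[C@@H:1]([N:7]=[C:6]=[O:2])c1ccco1` and carbon dioxide `O=[C:3]=[O:8]`. Three drawn bonds are gone on the product side: C1-C6, N7-O8 and C3-O2. One is new: C1-N7 forms, and C1 is bound to nitrogen where the reactant has it bound to carbon. C6-O2 rises to a double bond, and N7, C6 and O2 make up the isocyanate group. O8-C3 rises to a double bond as well, and with the carbonyl oxygen on C3 this completes carbon dioxide. At the stereocentre C1 the labelled drawing puts N7 in the place of C6 under the same stereo mark. The level is B3LYP-D3(BJ)/def2-SVP in the gas phase, for geometries and harmonic frequencies too; the class is one in which one molecule becomes two; each reaction energy is the difference between the separate, relaxed molecules of the two sides: what the product side has, less what the reactant side has; 298.15 K, every species an ideal gas at 1 atm. For this step the calculation gives a reaction energy of -40.7 kcal/mol in electronic energy and of -54.6 kcal/mol in free energy: its correction is -13.9 kcal/mol. -12.7 kcal/mol is the entropy term by itself: splitting one molecule into two trades vibration for translation and rotation; zero-point energy and thermal enthalpy make up the other -1.2 kcal/mol of the correction. Leaving the class aside and counting all 8,144 computed steps in which one molecule becomes two, none larger than 24 non-hydrogen atoms, the middle one of the corrections is -15.1 kcal/mol; four in five stay between -17.1 kcal/mol and -13.3 kcal/mol; a step of an unknown class can go by this: take 15.1 kcal/mol off its electronic reaction energy, give or take 2.0 kcal/mol. The margin is too narrow for some kinds of splitting, though, which take off about 18 kcal/mol. Counting this class alone, 256 steps give a median correction of -14.1 kcal/mol, four in five between -14.6 kcal/mol and -13.7 kcal/mol; this step lies inside that range. On a further step of the class the estimate of the reaction energy in free energy is its electronic reaction energy less 14.1 kcal/mol, give or take 0.5 kcal/mol, that range's farthest reach from its median; the margins told here describe the correction's spread, not the reaction energy's accuracy. This step by the coarser rule: -55.8 kcal/mol, against -54.6 kcal/mol from the calculation, a gap of 1.2 kcal/mol, inside that rule's margin of 2.0 kcal/mol. The class's rule, worked likewise: -40.7 kcal/mol less 14.1 kcal/mol gives -54.8 kcal/mol, 0.2 kcal/mol from the computed -54.6 kcal/mol, inside the class's margin of 0.5 kcal/mol; of the two the class's rule lands nearer.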